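`C=CC[N:4]=[N+:7]=[N-:9].NC(=O)[CH:1]=[CH2:6]`

Which bonds have to be made and broken at N4, N7, N9, C1 and C6 in `C=CC[N:4]=[N+:7]=[N-:9].NC(=O)[CH:1]=[CH2:6]>>C=CC[N:4]1[N:7]=[N:9][CH2:6][C@@H:1]1C(N)=O`?

The step drawn here, read from left to right, is a 1,3-dipolar cycloaddition of an azide to an alkene.

Start with the molecules on the left. One is `C=CC[N:4]=[N+:7]=[N-:9]`, an allyl azide: a chain of three nitrogens, N4, N7 and N9, drawn with a plus charge on N7 and a minus charge on N9, and with the allyl group on N4. Its partner is `NC(=O)[CH:1]=[CH2:6]`, acrylamide, whose double bond runs from C1 to C6. What sits on those two carbons? The amide group stands on C1, and C6 is a methylene end.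

Which end of the azide meets which carbon? You can read that from the product. N4, the nitrogen with the allyl group, bonds to the carbon with the amide group: N4-C1 forms. N9, the terminal nitrogen, bonds to the methylene end: N9-C6 forms. And what is broken? No pair of bonded atoms comes apart. N4-N7 drops to a single bond, and C1-C6 drops to a single bond.

The right side holds one molecule, `C=CC[N:4]1[N:7]=[N:9][CH2:6][C@@H:1]1C(N)=O`, with a five-membered ring of N4, N7, N9, C6 and C1. The formal charges on N7 and N9 are gone from the drawing. C1 is a stereocentre, drawn with one defined configuration.

Geometries, harmonic frequencies and energies are all computed at B3LYP-D3(BJ)/def2-SVP in the gas phase; the class is one in which two molecules become one; a reaction energy here is the product side's energy less the reactant side's, taken between the separate, relaxed molecules of the two sides; free energies are for ideal gases at 298.15 K, each species at 1 atm.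

The electronic reaction energy of this step, -30.0 kcal/mol, becomes -12.3 kcal/mol in free energy: the correction amounts to +17.7 kcal/mol.

+14.6 kcal/mol is the entropy term by itself: two freely moving molecules have become one, which trades translation and rotation for vibration; the rest of the correction, +3.1 kcal/mol, is zero-point energy and thermal enthalpy.

Whatever the class, over 22,021 computed steps in which two molecules become one, the largest with 28 non-hydrogen atoms, the correction has a median of +18.1 kcal/mol, and four in five lie between +16.1 kcal/mol and +19.7 kcal/mol; so a step of no known class is estimated by its electronic reaction energy plus 18.1 kcal/mol, with 2.0 kcal/mol as the margin. That margin comes from the classes counted, most of them cycloadditions, and does not hold for every class: many steps that join two molecules add only about 15 kcal/mol.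

The 636 steps counted for this class have their median correction at +17.5 kcal/mol, and four in five of the corrections lie between +16.6 kcal/mol and +18.5 kcal/mol; this step's own correction lies inside that range.

On a further step of the class the estimate of the reaction energy in free energy is its electronic reaction energy plus 17.5 kcal/mol, give or take 1.0 kcal/mol (how far that range reaches from its median); such a margin covers the correction alone and says nothing of how accurate either reaction energy is.

Here the rule by the count of molecules yields -11.9 kcal/mol and the calculation -12.3 kcal/mol: a gap of 0.4 kcal/mol, inside that rule's margin of 2.0 kcal/mol.

The class's rule on this step: -30.0 kcal/mol plus 17.5 kcal/mol gives -12.5 kcal/mol, 0.2 kcal/mol from the computed -12.3 kcal/mol, inside the class's margin of 1.0 kcal/mol; of the two the class's rule lands nearer.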